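`c1c[cH:4][c:1]2c(c1)[nH][cH:6][c:9]2-[c:7]1[c:2]2c([NH2:5])nccn2c(C2CCC2)[n:8]1`
`CC(C)(C)n1c2ncnc(N)[c:12]2[c:15](-[c:11]2[cH:10]ccc3ncc[cH:13][c:16]32)[n:14]1`

The part that moves is C9-C7 in case A, `c1c[cH:4][c:1]2c(c1)[nH][cH:6][c:9]2-[c:7]1[c:2]2c([NH2:5])nccn2c(C2CCC2)[n:8]1`, and C11-C15 in case B, `CC(C)(C)n1c2ncnc(N)[c:12]2[c:15](-[c:11]2[cH:10]ccc3ncc[cH:13][c:16]32)[n:14]1`. The step, each time, is a turn around the bond linking two aromatic rings, through the plane. Reading the two drawings side by side, one finds a common half: C7 and C15 each lie in a five-membered ring that shares an edge with a six-membered ring, and that six-membered ring carries an amino group on the carbon bonded to C2 in the first molecule and to C12 in the second. A neural network potential named OrbMol v2 produced both energies and geometries. The other half is where the drawings part. C9 is a member of the five-membered ring of an indole, whose ring nitrogen carries its hydrogen, while C11 is a member of the all-carbon six-membered ring of a quinoline. The common half also differs in detail: its five-membered ring holds two nitrogens in both molecules, yet in case A one of them is a fusion atom and the ring carries a cyclobutyl group, whereas in case B the two nitrogens are bonded to each other and one of them holds a tert-butyl group.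

The survey of each bond begins with the atoms that flank it. Of the four atoms beside the axis of case A, C2 belongs to a fused ring, N8 is bare, C1 belongs to a fused ring and C6 bears a hydrogen. Which atoms then have to pass one another? Going through the plane brings C1 of case A past N8 and C6 past C2. Two named hydrogens mark those edges: H4 sits on the six-membered ring carbon bonded to C1, and H5 sits on the amino nitrogen. These labels give the distances to watch along the path. The measure is gas-phase electronic energy, from the starting form. The path begins with a climb of 6.4 kcal/mol to the saddle point for case A. One starting conformer of each molecule was followed. The end of case A lies at 0.1 kcal/mol against the start, which counts as level. At the outset the twist of one ring against the other of case A is about 40°, at the top 20°, at the finish about 45°. The torsion angle C1-C9-C7-C2 of case A is 157° at the top. Where C1 of case A passes N8, H4···N8 closes to 2.40 Å at the top. On the edge where C6 of case A faces C2, the closest contact at the top is H6···H5 at 1.80 Å. At the outset C9-C7 of case A is 1.46 Å, at the top 1.47 Å, at the finish 1.46 Å. The angle C6-C9-C7 of case A reads 131° at the top, against 128° at the outset and 128° at the finish.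

Case B is read the same way. Of the four atoms beside the axis of case B, C16 belongs to a fused ring, C10 bears a hydrogen, C12 belongs to a fused ring and N14 is bare. Going through the plane brings C16 of case B past N14 and C10 past C12. Here H13 sits on the carbon of the nitrogen-bearing ring of the quinoline that is bonded to C16. The second path requires a climb of 11.9 kcal/mol to the saddle point for case B. The end minus the start of case B comes to 0.0 kcal/mol, and the two count as level. The twist about C11-C15 of case B is about 50° at the outset, 16° at the top and about 55° at the finish. On the edge where C16 of case B faces N14, the closest contact at the top is H13···N14 at 2.13 Å. Each molecule has a single located saddle point here, and more may exist. Every distance and angle quoted here is taken from the structures along those paths. The potential imitates ωB97M-V/def2-TZVPD. Set side by side, the two climbs give one comparison. The barrier of case B is 5.5 kcal/mol higher than that of case A. Each figure belongs to a whole molecule as drawn. The molecules differ in more than the groups beside the axis.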